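`CC1(C2OCCO2)CC[C:3](=[O+:1][O-:8])CC1`

The bonds to watch are C3-O8 and C3-O1, in the step `CC1(C2OCCO2)CC[C:3](=[O+:1][O-:8])CC1>>C[C@]1(C2OCCO2)CC[C@:3]2(CC1)[O:1][O:8]2`. C3-O8 forms, a new bond between two atoms that are not joined on the left. No bond is drawn as breaking outright; C3-O1 drops to a single bond. The step drawn here, read from left to right, is a closure of a carbonyl oxide to a dioxirane. In the reactant, C3 is a member of a six-membered carbocycle and carries a double bond to O1. O1 bears a formal positive charge and is bonded to O8, which bears a formal negative charge. One ring carbon holds a methyl group and a five-membered ring containing two oxygen atoms. C3 stands opposite that carbon in the ring. The product contains a new three-membered ring of one carbon and two oxygen atoms, joined in spiro fashion to the six-membered ring.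

Several questions are open. How far has the new bond come at the transition state, and what has become of C3-O1 there? Does charge shift between the two ends of the new bond? How high is the climb, and where does the step end?

By bond order is meant the Wiberg bond order in the IAO basis, by charge the IAO charge, at B3LYP-D3(BJ)/def2-SVP. The calculation places C3-O8 at 1.99 Å at the transition state, against C3-O8 at 1.39 Å at the product end of the path. The two bonds of interest stand at C3-O8 with a bond order of 0.38 at the transition state and C3-O1 with a bond order of 1.33. C3-O8 has made 13% of its change in bond order, and this is an early transition state. The saddle point has a single imaginary frequency of 463i cm-1. The path has a single stage. The two ends of the new bond carry 0.30 e on C3 at the reactant end of the path and -0.47 e on O8. Those values stand beside 0.43 e on C3 at the transition state and -0.44 e on O8.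

Now the energies. What follows is free energy (low modes after Grimme, 1 atm) at ωB97M-V/def2-TZVP on geometries from B3LYP-D3(BJ)/def2-SVP in the gas phase, with each barrier counted from the reactant at its lowest located minimum, wherever nothing else is named. The climb comes out as a 19.1 kcal/mol barrier at ωB97M-V/def2-TZVP//B3LYP-D3(BJ)/def2-SVP in the gas phase, in free energy (low modes after Grimme, 1 atm), above the reactant at its lowest located minimum. Does a polar continuum medium move it? The barrier, counted from the reactant at its lowest located minimum, moves by 0.0 kcal/mol on the way from the gas phase into the SMD (solvation model based on density) continuum model of acetonitrile, at B3LYP-D3(BJ)/def2-SVP, in electronic energy: the two values count as about the same. The step ends with a -23.0 kcal/mol reaction energy at ωB97M-V/def2-TZVP//B3LYP-D3(BJ)/def2-SVP in the gas phase, in free energy (low modes after Grimme, 1 atm), between the reactant and the product, each at its lowest located minimum.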